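Start with the drawing: `C[C:2]#[N+:5][N-:8][C:9](C)=[C:7](C)[CH3:4]>>C/[CH:2]=[N:5]/[N:8]=[C:9](/C)[C:7](C)=[CH2:4]`. On the left, C2 carries a methyl group and a triple bond to N5, which bears the formal positive charge. N5 is joined to N8, which bears the formal negative charge. N8 sits on C9, and C9 has a methyl group of its own and a double bond to C7. C7 carries two methyl groups; C4 is the carbon of one of them, and H4 is one of its hydrogens. The step drawn here, read from left to right, is a [1,6] shift of hydrogen from a methyl group, cis to the dipole on the far carbon of the vinyl group, to the nitrile carbon of an N-vinyl nitrile imine, giving an azine. This shift is one of two rival steps of this nitrile imine, and this calculation does not show it to beat the other, ring closure to a 4H-pyrazole.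

One bond forms, H4-C2, and one breaks, H4-C4. The chain between them has to reorganise as well: C4-C7 rises to a double bond, C9-N8 rises to a double bond, C7-C9 drops to a single bond, and N5-C2 goes from triple to double. How far has H4 travelled at the saddle point? Which of its two bonds has come further? And how far has the chain come?

The calculation places the moving hydrogen at 1.40 Å for H4-C2 and 1.33 Å for H4-C4 at the transition state. For scale, the reactant has H4-C4 at 1.11 Å at the reactant end of the path, and the product has H4-C2 at 1.11 Å at the product end of the path. The charges are IAO charges and the bond orders are of Wiberg's kind, in the IAO basis, at B3LYP-D3(BJ)/def2-SVP. H4-C2 stands at 44% of its change in bond order at the transition state, and H4-C4 stands at 46% of its change in bond order. At the transition state, H4-C4 and H4-C2 are about equally far along.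

At the carbon end of the chain, the same structure has a C4-C7 bond order of 1.28 at the transition state and a C7-C9 bond order of 1.45. Towards the nitrogens, it has a C9-N8 bond order of 1.31 and an N5-C2 bond order of 1.97.

What charge does H4 carry on its way over? The calculation has 0.13 e on H4 at the reactant end of the path and 0.12 e on H4 at the transition state.

Where does that leave the saddle point on the path? The saddle point is central, and the path runs in one stage.

Now the energy. The setting, unless another is named: electronic energy, ωB97M-V/def2-TZVP//B3LYP-D3(BJ)/def2-SVP, the gas phase, with a barrier measured from the reactant at its lowest located minimum. How high is the climb? The calculation gives a barrier that comes to 24.9 kcal/mol in electronic energy above the reactant at its lowest located minimum at ωB97M-V/def2-TZVP//B3LYP-D3(BJ)/def2-SVP in the gas phase. And where does the step end? The azine comes out with a reaction energy of -27.9 kcal/mol in electronic energy between the reactant and the product, each at its lowest located minimum at ωB97M-V/def2-TZVP//B3LYP-D3(BJ)/def2-SVP in the gas phase.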